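Let us look at what is on the board. The diene is `C1CC1/[CH:2]=[CH:5]/[CH:1]=[CH2:9]`, and its two ends are unlike: C2 carries the cyclopropyl ring, while C9 is a bare methylene end. Between them stand C5 and C1, each with one hydrogen. The other molecule is nitrosomethane, `C[N:3]=[O:7]`, where N3 carries the methyl group and O7 carries no group at all.

Two bonds form on every path, and here is the fork. If N3 goes to C9, then O7 must go to C2: C9-N3 and C2-O7 form, and these are the meta paths, drawn as `C1CC1/[CH:2]=[CH:5]/[CH:1]=[CH2:9].C[N:3]=[O:7]>>C[N:3]1[CH2:9][CH:1]=[CH:5][C@@H:2](C2CC2)[O:7]1`. If N3 goes to C2, then O7 must go to C9: C2-N3 and C9-O7 form, and these are the ortho paths, drawn as `C1CC1/[CH:2]=[CH:5]/[CH:1]=[CH2:9].C[N:3]=[O:7]>>C[N:3]1[C@@H:2](C2CC2)[CH:5]=[CH:1][CH2:9][O:7]1`. On all of them C1-C5 rises to a double bond, while C9-C1, C5-C2 and N3-O7 drop to single bonds. The reacting atoms form a ring of six atoms at the transition state. Each orientation comes as an endo and an exo path, which gives four paths: endo meta, endo ortho, exo ortho and exo meta.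

Here is what one would expect from the structures alone. The forecaster reasoned that the cyclopropyl group would release electrons and raise the occupied orbital of the diene. It reasoned that the density of that orbital would then concentrate at C9. The forecaster thought that the empty orbital of nitrosomethane would be weighted toward N3. It judged that the best match would pair C9 with N3 and close C2-O7 at the carbon bearing the ring. The forecaster expected that both meta paths would lie below both ortho paths. The forecaster expected that the endo meta path would lie below the exo meta path through a weak attraction between the methyl group on N3 and the diene. The forecaster judged that the exo ortho path would lie below the endo ortho path. It reasoned that the endo arrangement would press the methyl group and the cyclopropyl ring closer on their adjacent atoms.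

For the energies, barriers are counted from the separated molecules; unless something else is named they are given in electronic energy, in the gas phase, at ωB97M-V/def2-TZVP//B3LYP-D3(BJ)/def2-SVP. The blind forecast that the barriers would rise in the order the endo meta path, the exo meta path, the exo ortho path and the endo ortho path does not hold: in rising order of the barrier in electronic energy above the separated molecules at ωB97M-V/def2-TZVP//B3LYP-D3(BJ)/def2-SVP in the gas phase: the endo meta path, 12.3 kcal/mol, and the endo ortho path, 12.8 kcal/mol, about the same; the exo meta path, 19.9 kcal/mol; the exo ortho path, 22.2 kcal/mol.

We now set the two endo paths side by side: the barrier in electronic energy above the separated molecules at ωB97M-V/def2-TZVP//B3LYP-D3(BJ)/def2-SVP in the gas phase of the endo ortho path and that of the endo meta path lie 0.5 kcal/mol apart, which counts as about the same. The endo meta path and the endo ortho path lie too close to name a winner. Next we put the exo meta path beside the endo meta path, where the bonds that form are the same: the barrier in electronic energy above the separated molecules at ωB97M-V/def2-TZVP//B3LYP-D3(BJ)/def2-SVP in the gas phase of the exo meta path lies 7.6 kcal/mol above that of the endo meta path. Beside the endo meta path we also set the exo ortho path, where the other pair of bonds forms: the barrier in electronic energy above the separated molecules at ωB97M-V/def2-TZVP//B3LYP-D3(BJ)/def2-SVP in the gas phase of the exo ortho path lies 9.9 kcal/mol above that of the endo meta path.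

What about the ends of the paths? The two meta paths end in `C[N:3]1[CH2:9][CH:1]=[CH:5][C@@H:2](C2CC2)[O:7]1`, with N3 on C9 and O7 on C2. The two ortho paths end in `C[N:3]1[O:7][CH2:9][CH:1]=[CH:5][C@@H:2]1C1CC1` and `C[N:3]1[O:7][CH2:9][CH:1]=[CH:5][C@H:2]1C1CC1`, with N3 on C2 and O7 on C9; these two are mirror images, and each ortho path gives both. In rising order of the reaction energy in electronic energy between the separate, relaxed molecules of the two sides at ωB97M-V/def2-TZVP//B3LYP-D3(BJ)/def2-SVP in the gas phase: the endo meta path, -35.1 kcal/mol, and the exo meta path, -35.1 kcal/mol, about the same; the endo ortho path, -30.6 kcal/mol, and the exo ortho path, -30.6 kcal/mol, about the same. Does the reaction energy go along with the barrier here? Among the four paths, in two of the three pairs that differ in both, the lower barrier in electronic energy above the separated molecules at ωB97M-V/def2-TZVP//B3LYP-D3(BJ)/def2-SVP in the gas phase goes with the lower reaction energy between the separate, relaxed molecules of the two sides, in the other one with the higher: the two do not go one way together; in two further pairs the barrier differs though the reaction energy does not. Now we go to the saddle points, one path at a time.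

To say how far a bond has come we need a measure: the bond orders are of Wiberg's kind, in the IAO basis, at B3LYP-D3(BJ)/def2-SVP. We take the endo meta path with its two new bonds, C9-N3 and C2-O7: C9-N3 has covered 44% of the way to its product bond order at the transition state of the endo meta path, and C2-O7 has covered 14% of the way to its product bond order. At the transition state of the endo meta path, C9-N3 is further along than C2-O7, and the two forming bonds have made 29% of their change in bond order on average at the transition state of the endo meta path.

The endo ortho path pairs the atoms the other way, with C2-N3 and C9-O7 as its new bonds: C2-N3 has covered 46% of the way to its product bond order at the transition state of the endo ortho path, and C9-O7 has covered 16% of the way to its product bond order. At the transition state of the endo ortho path, C9-O7 is less advanced than C2-N3, and the two forming bonds have made 31% of their change in bond order on average at the transition state of the endo ortho path.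

The exo ortho path makes C2-N3 and C9-O7 as well. Here C2-N3 has covered 47% of the way to its product bond order at the transition state of the exo ortho path, and C9-O7 has covered 33% of the way to its product bond order. The two forming bonds have made 40% of their change in bond order on average.

The exo meta path returns to C9-N3 and C2-O7. Here C9-N3 has covered 49% of the way to its product bond order at the transition state of the exo meta path, and C2-O7 has covered 26% of the way to its product bond order. C9-N3 is further along than C2-O7 at the transition state of the exo meta path, and the two forming bonds have made 38% of their change in bond order on average at the transition state of the exo meta path.

How evenly do the two forming bonds move on each path? In rising order of the synchronicity at the transition state: the endo meta path, 0.49, and the endo ortho path, 0.51, about the same; the exo meta path, 0.69; the exo ortho path, 0.83. And where on the way from the reactants to the product does each saddle point sit? The transition state of the endo meta path is early, and the transition state of the endo ortho path is early. The transition state of the exo ortho path is central, and the transition state of the exo meta path is early.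

Does the mean share of change in bond order in the two forming bonds go along with the barrier here? Among the four paths, in every pair that differs in both, the lower barrier in electronic energy above the separated molecules at ωB97M-V/def2-TZVP//B3LYP-D3(BJ)/def2-SVP in the gas phase goes with the smaller mean share of their change in bond order that the two forming bonds have made at the transition state; in one further pair the barrier differs though that share does not.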